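`O=C1CC[N+:4](=[CH2:5])[N-:3]1.Clc1ccc([C:8]#[CH:1])cc1`

C5-C8 and N3-C1 are the bonds to be made in `O=C1CC[N+:4](=[CH2:5])[N-:3]1.Clc1ccc([C:8]#[CH:1])cc1>>O=C1CC[N:4]2[CH2:5][C:8](c3ccc(Cl)cc3)=[CH:1][N:3]12`. As drawn, from left to right, this step is a 1,3-dipolar cycloaddition of an azomethine imine to an alkyne.

One molecule on the left, `[CH2:5]=[N+:4]1CCC(=O)[N-:3]1`, is built on a five-membered ring of two nitrogens and three carbons, one of these carbons a carbonyl carbon and the other two methylene groups. In this molecule N4 carries the formal positive charge and N3 the formal negative charge. The two nitrogens are bonded to each other; N3 has the carbonyl carbon as its other neighbour, and N4 has a ring methylene group. Outside the ring, N4 is doubly bonded to C5, which bears two hydrogens. The other molecule, `[CH:1]#[C:8]c1ccc(Cl)cc1`, is a terminal alkyne: C1 bears one hydrogen, and C8 bears a benzene ring with a chlorine atom in the para position. On the right stands `O=C1CC[N:4]2[CH2:5][C:8](c3ccc(Cl)cc3)=[CH:1][N:3]12`, a neutral molecule of two five-membered rings that share the bond between the two nitrogens. The new ring runs from N3 through C1, C8 and C5 to N4. C5 is bonded to the carbon that bears the chlorophenyl group, and N3 to the carbon that bears hydrogen. No connection between two atoms is lost. C5-N4 drops to a single bond, and C5 is now a methylene group. C8-C1, drawn triple in the alkyne, is drawn double in the product.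

Electronic energies in the gas phase are used throughout; each reaction energy is taken between the separate, relaxed molecules of the two sides; the geometries come from B3LYP-D3(BJ)/def2-SVP and stay the same at both levels. This step's reaction energy reads -62.2 kcal/mol at B3LYP-D3(BJ)/def2-SVP and -52.8 kcal/mol at B3LYP-D3(BJ)/def2-TZVP, a shift of +9.4 kcal/mol. For this class (448 counted steps), the median shift is +9.2 kcal/mol, with eight of ten between +8.2 kcal/mol and +10.2 kcal/mol; this step, one of those counted, lies inside that span. As to a further step of the class, add 9.2 kcal/mol to its reaction energy at B3LYP-D3(BJ)/def2-SVP to estimate the one at B3LYP-D3(BJ)/def2-TZVP; 1.0 kcal/mol is the margin (how far that span reaches from its median); the margin is on the shift between the two levels alone, not on how accurate either level is. Applied to this step, the rule turns -62.2 kcal/mol into -53.0 kcal/mol (plus 9.2 kcal/mol), against -52.8 kcal/mol at B3LYP-D3(BJ)/def2-TZVP, 0.2 kcal/mol away, inside the margin; the rule aside, 9.4 kcal/mol separates the value at B3LYP-D3(BJ)/def2-SVP from the value at B3LYP-D3(BJ)/def2-TZVP.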